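Notes to myself on one step, drawn as `C[Si](C)(C)C[C@@H:3]1[CH:8]=[CH:6][CH2:1][O:7][S@@:9]1=O>>C[Si](C)(C)C/[CH:3]=[CH:8]\[CH:6]=[CH2:1].O=[S:9]=[O:7]`.

The forecaster reasoned that a six-membered sultine of this kind should fragment readily under mild warming. It reasoned that the electrons should run round the ring in one cyclic shift, and that this should keep the barrier down.

As drawn, from left to right, this step is a retro-hetero-Diels-Alder loss of sulfur dioxide from a sultine to a diene.

Before going on, I want the atoms straight. The ring has six atoms: S9, O7, C1, C6, C8 and C3, closing back onto S9. S9 carries one further oxygen outside the ring, and that oxygen stays on sulfur. C3 carries the trimethylsilylmethyl group and one hydrogen. C8 and C6 share the ring double bond. C1 is a methylene joined to O7. The reactant has two stereocentres, C3 and S9, both drawn with a fixed configuration, and both are gone in the products. C3-S9 and C1-O7 break. C3-C8 and C6-C1 each rise to a double bond, C8-C6 drops to a single bond, and O7-S9 gains double-bond character. Four carbons stay in one chain, C3, C8, C6 and C1, so the diene has C3 at one end, bearing the trimethylsilylmethyl group, and C1 as a methylene end at the other. The two products are the diene `C=C/C=C\C[Si](C)(C)C` and sulfur dioxide `O=S=O`. The path here is the exo one, and at the transition state the reacting atoms form a ring of six atoms.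

The forecaster thought that the silyl group should ease the charge separation and take the barrier down a little. The forecaster reasoned that C3-S9 should be the longer and weaker bond to begin with. It reasoned that sulfur should be a soft leaving atom. The forecaster argued that silicon beta to C3 should stabilize positive charge at that carbon as sulfur departs. The forecaster concluded that C3-S9 should carry the larger stretch at the saddle point and that C1-O7 should carry the smaller one. For the look of the saddle point, the forecaster reasoned that the product side should gain conjugation and a free small molecule. It judged that the saddle point should show clearly developed diene character and should sit central.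

How far does each breaking bond stretch? In the calculation the path opens with C3-S9 at 1.87 Å at the reactant end of the path and reaches C3-S9 at 2.48 Å at the transition state. The forecast of 2.55 Å for C3-S9 was 0.07 Å too long, which counts as a hit. The carbon-oxygen bond comes next, with C1-O7 at 1.43 Å at the reactant end of the path and C1-O7 at 1.89 Å at the transition state. The forecast of 2.00 Å for C1-O7 was 0.11 Å too long, which counts as a hit.

Now to how the saddle point is built. By bond order is meant the Wiberg bond order in the IAO basis, by charge the IAO charge, at B3LYP-D3(BJ)/def2-SVP. The bond order of C3-S9 at the transition state, 0.34, is smaller than that of C1-O7, 0.47. The carbon chain of the diene carries a C3-C8 bond order of 1.37 at the transition state and a C6-C1 bond order of 1.35. Between them stands a C8-C6 bond order of 1.47, and the sulfur side has an O7-S9 bond order of 1.09.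

How far along are the breaking bonds? C3-S9 stands at 62% of its change in bond order, and C1-O7 stands at 52% of its change in bond order. The two breaking bonds have made 57% of their change in bond order on average. The blind forecast that the transition state would be central holds: the saddle point is central.

The atoms that leave as sulfur dioxide carry -0.56 e on O7 at the reactant end of the path and 1.22 e on S9. At the saddle point they carry -0.64 e on O7 at the transition state and 1.16 e on S9.

Now the energy of the step. Barriers are counted from the minimum at the reactant end of the path; unless something else is named they are given in electronic energy, in the gas phase, at PBE0-D3(BJ)/def2-TZVP//B3LYP-D3(BJ)/def2-SVP. Across the whole step the calculation arrives at a reaction energy in electronic energy between the minima at the two ends of the path at PBE0-D3(BJ)/def2-TZVP//B3LYP-D3(BJ)/def2-SVP in the gas phase that comes to 7.8 kcal/mol. The climb to the saddle point comes out as a barrier of 25.7 kcal/mol in electronic energy above the minimum at the reactant end of the path at PBE0-D3(BJ)/def2-TZVP//B3LYP-D3(BJ)/def2-SVP in the gas phase. The blind forecast of 23.0 kcal/mol for the barrier in electronic energy above the minimum at the reactant end of the path at PBE0-D3(BJ)/def2-TZVP//B3LYP-D3(BJ)/def2-SVP in the gas phase was 2.7 kcal/mol too low.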